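Start with the groups, as on any drawing. The reaction as drawn is `CC(C)[CH2:4][C:9](=[O:5])[N-:1][N+:7](C)(C)C>>CC(C)[CH2:4][N:1]=[C:9]=[O:5].C[N:7](C)C`. C9 is an acyl carbon: it carries the double bond to O5, the methylene carbon C4 on one side and the negatively charged N1 on the other. C4 in turn carries an isopropyl group, which stays out of the drawn changes. N1 is tied directly to N7, a positively charged nitrogen with three methyl groups on it, so the two formal charges sit on neighbouring atoms and the molecule is neutral overall. On the right-hand side stand `CC(C)[CH2:4][N:1]=[C:9]=[O:5]` and `C[N:7](C)C`. Comparing the two sides, C4-N1 is the new bond, C4-C9 breaks and N1-N7 breaks. C9-N1 rises to a double bond.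

As drawn, from left to right, this step is a Curtius-type rearrangement of an N-acyl aminimide, the carbon group passing from the acyl carbon to nitrogen as the tertiary amine leaves.

The drawing alone leaves heights and timing open, and the calculation supplies both. The level is B3LYP-D3(BJ)/def2-SVP in the gas phase and the energies are given in electronic energy, unless something else is named; a barrier is counted from the minimum at the reactant end of the path. By bond order is meant the Wiberg bond order in the IAO basis, by charge the IAO charge.

The bonds to watch on the way are C4-N1, C4-C9 and N1-N7. At 24% of the stretch of the path in which the bonds change the electronic energy at B3LYP-D3(BJ)/def2-SVP in the gas phase is 23.2 kcal/mol above the minimum at the reactant end of the path, with C4-N1 at 2.21 Å (bond order 0.10), C4-C9 at 1.60 Å (0.82), N1-N7 at 1.96 Å (0.59).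

How high is the top of the path for this move of C4 from C9 to N1? The calculation gives a 32.5 kcal/mol barrier in electronic energy above the minimum at the reactant end of the path at B3LYP-D3(BJ)/def2-SVP in the gas phase. Right beside it stands a 36.7 kcal/mol barrier in electronic energy above the minimum at the reactant end of the path at ωB97M-V/def2-TZVP//B3LYP-D3(BJ)/def2-SVP in the gas phase. The path runs in one stage.

Where on the way does the transition state lie? The transition state comes at 47% of the stretch of the path in which the bonds change. And how far have the bond changes come there? Judged by how far the bond changes have come at the transition state, 53% on average (under 40% early, over 60% late), the transition state is central; the per cent of the stretch says where it lies on the way, which is another measure.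

Do N1-N7 and C4-N1 change together, or one after the other? Along the path C4-N1 lags behind N1-N7. And N1-N7 beside C4-C9? Along the path N1-N7 changes before C4-C9. Where along the stretch does each of the three bonds reach the midpoint of its change? N1-N7 reaches half of its change at 31% of the stretch of the path in which the bonds change, C4-C9 reaches half of its change at 48% of that stretch, and C4-N1 reaches half of its change at 58% of that stretch.

Now look once more at C4-N1, C4-C9 and N1-N7. At 98% of the stretch of the path in which the bonds change the electronic energy at B3LYP-D3(BJ)/def2-SVP in the gas phase is 4.1 kcal/mol below the minimum at the reactant end of the path, with C4-N1 at 1.52 Å (bond order 0.88), C4-C9 at 2.11 Å (0.06), N1-N7 at 2.77 Å (0.01).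

The point at 98% of that stretch is not the path's end: its energy stands 22.9 kcal/mol above the minimum at the product end of the path. The step as a whole comes out with a reaction energy in electronic energy between the minima at the two ends of the path at B3LYP-D3(BJ)/def2-SVP in the gas phase that comes to -27.0 kcal/mol.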